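A carboxylic acid group sits right next to an imine carbon in one molecule, and in the other a primary amine nitrogen sits at one end of a two-carbon chain with a hydroxyl group at its other end: `[H]/N=[CH:9]\[C:1](=O)O.OCC[NH2:8]>>[H]/N=[CH:9]\[NH:8]CCO.O=[CH:1]O`. The steps classed with this one are steps that start from two molecules, taken from a public data set and computed anew; they share one pattern of bonds with it: a carbon-hydrogen bond forms, a carbon-nitrogen bond forms, a carbon-carbon bond breaks and a hydrogen-nitrogen bond breaks. Membership goes by the changing bonds and by which of them share an atom, not by what else the molecules bear; the largest member has 10 non-hydrogen atoms. In the acid, C9 bears one hydrogen, a double bond to a nitrogen with its own hydrogen, and C1, the carbon of the acid group, which also bears a carbonyl oxygen and a hydroxyl group. In ethanolamine, N8 bears two hydrogens, one of them H8, and the methylene end of the chain. Two bonds break: C1-C9 breaks between the imine carbon and the acid carbon, and N8-H8 breaks at the amine. Two bonds form: N8-C9 forms between the amine nitrogen and the imine carbon, and H8-C1 forms between that hydrogen and the acid carbon. At the saddle point C1, C9, N8 and H8 form a ring of four atoms. One product is an amidine, with C9 now bearing N8, which carries one hydrogen and the chain with its hydroxyl group. The other is formic acid, with C1 now bearing the former H8. The two barriers are taken from the separated molecules; one level serves throughout, B3LYP-D3(BJ)/def2-SVP in the gas phase, for geometries and harmonic frequencies too; in this class two molecules meet at the saddle point. A barrier with zero-point energy is the electronic barrier plus the change in the energy that vibrations retain at absolute zero. This step's barrier: 68.7 kcal/mol in electronic energy, 67.8 kcal/mol with zero-point energy; the correction is -0.9 kcal/mol. 88 steps counted for the class: a median correction of -1.9 kcal/mol, four in five between -2.9 kcal/mol and -0.5 kcal/mol; this step's correction lies inside that range. On a further step of the class take 1.9 kcal/mol off the electronic barrier and keep a margin of 1.4 kcal/mol: that held in at least four of five counted steps. Here: 68.7 kcal/mol less 1.9 kcal/mol leaves 66.8 kcal/mol, against 67.8 kcal/mol computed: 1.0 kcal/mol apart, inside the margin.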